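`C[N:8]1[C:2](=[O:3])[C:6](=[O:4])[C:5](C(=O)C(F)(F)F)=[C:1]1C(F)(F)F>>C/[N:8]=[C:1](\C(F)(F)F)[C:5](C(=O)C(F)(F)F)=[C:6]=[O:4].[C-:2]#[O+:3]`

`CC(=O)N(C)[C:5]1=[C:1](C(F)(F)F)[N:8](C)[C:2](=[O:3])[C:6]1=O>>CC(=O)N(C)[C:5](/[C:1](C(F)(F)F)=[N:8]/C)=[C:6]=O.[C-:2]#[O+:3]`

Taken from left to right as drawn, the one reaction is a loss of carbon monoxide from a pyrrole-2,3-dione to an imidoylketene and so is the other.

The single change between the two structures lies on C5: a trifluoroacetyl group in the trifluoroacetyl member, an acetyl(methyl)amino group in the acetyl(methyl)amino member. On the left-hand side of each reaction stands one molecule, a five-membered ring of N8, C2, C6, C5 and C1, with a methyl group on N8, a trifluoromethyl group on C1 and a carbonyl oxygen on each of C2 and C6. On the right-hand side stand two molecules: carbon monoxide, made of C2 and O3, and an open-chain imidoylketene in which the atoms N8, C1, C5 and C6 form a sequence. In both members, N8-C2 and C2-C6 break, and the ring is gone. N8-C1 rises to a double bond. C5-C1 drops to a single bond. C6-C5 rises to a double bond, which gives the ketene unit on C6. C2-O3 rises to a triple bond. The changed group stands on C5 on both sides of each reaction, and C5 is itself an atom whose bonds change: on the left-hand side it is a ring atom between C1 and C6, on the right-hand side a chain atom between the same two.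

In the solvent model no structure is relaxed again: reactants and products stand as optimised in the gas phase; a reaction energy is, for both members, the difference between the separate, relaxed molecules of the two sides, left-hand side subtracted from right-hand side; lower means more negative or less positive, and a lower member is named only where the two differ by more than 1.0 kcal/mol; the reaction energies compared are electronic ones, from the single level B3LYP-D3(BJ)/def2-SVP.

Taken in the gas phase, the reaction energy is 34.0 kcal/mol in the trifluoroacetyl member's case and 39.7 kcal/mol in the acetyl(methyl)amino member's, so that the trifluoroacetyl member lies 5.7 kcal/mol lower.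

For the reaction energy in a conductor-like polarizable continuum model of toluene the calculation returns 36.4 kcal/mol for the trifluoroacetyl member and 41.3 kcal/mol for the acetyl(methyl)amino member; the two differ by 4.9 kcal/mol, with the trifluoroacetyl member the lower.

The acetyl(methyl)amino member's reaction energy less the trifluoroacetyl member's equals the energy of an exchange on paper, in which the acetyl(methyl)amino member's reaction runs forwards and the trifluoroacetyl member's backwards.

From the gas phase to the conductor-like model of toluene, +2.4 kcal/mol is the shift of the trifluoroacetyl member's reaction energy and +1.6 kcal/mol that of the acetyl(methyl)amino member's; the difference was +5.7 kcal/mol and becomes +4.9 kcal/mol: a change of 0.8 kcal/mol.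

In this class, where 202 pairs of 139 reactions are counted, signs aside, the median is 2.3 kcal/mol for a reaction energy's shift and 0.4 kcal/mol for a difference's change, and 0.8 kcal/mol bounds the change in eight pairs out of ten; 150 pairs can be ranked in the gas phase, and in the conductor-like model of toluene the ranking is unchanged in 139, reversed in none and lost, as too close, in 11; this pair was itself counted.

In the case of one more pair from this class, take the difference as it stands in the gas phase and use that value in the conductor-like model of toluene: eight pairs out of ten stay within 0.8 kcal/mol; in 139 of the 150 ranked pairs the lower member stays the same; single reaction energies are shifted at least twice as much, 2.3 kcal/mol against 0.4 kcal/mol in the median; agreement between the two settings is counted; the accuracy of the continuum model is a separate matter.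

The rule, applied to this pair, misses by 0.8 kcal/mol, within the 0.8 kcal/mol allowed; and the trifluoroacetyl member keeps the lower reaction energy from the gas phase to the conductor-like model of toluene.

How often such an estimate holds was counted on some computed cases of the class; for further cases it may hold less often.

With the geometries unchanged, a better level, ωB97M-V/def2-TZVP, gives gas-phase reaction energies of +22.5 kcal/mol for the trifluoroacetyl member and +30.1 kcal/mol for the acetyl(methyl)amino member.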